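Here is the problem as it is set. You are given the step `C[C:1](C)=[N:3][CH2:4][C:2](C)(C)[NH2:7]>>C[C:1](C)=[NH+:3][CH2-:4].C[C:2](C)=[NH:7]`, in which one molecule gives two. How high is the barrier, and where does the saddle point stand between the two sides? The convention for the answer: what follows is electronic energy at B3LYP-D3/TZVP in the gas phase wherever nothing else is named, with each barrier counted from the reactant as the data set optimised it on its own. The RGD1 data set reports no path followed from this saddle point at a DFT level; it assigned the saddle point to this reaction with a trained classifier; the energies, at B3LYP-D3/TZVP, are the set's own, and the bond orders and charges are ours, at B3LYP-D3(BJ)/def2-SVP on the set's geometries.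

Begin with the structures, as you do whenever no computer is at hand. In the reactant, N7 is an amine nitrogen that bears H7 and is bonded to C2, a carbon with two methyl groups. C2 is bonded to the methylene carbon C4, and C4 to the imine nitrogen N3, which is doubly bonded to C1, again a carbon with two methyl groups. Now look at the products. The former H7 stands on N3, so N3-H7 forms and N7-H7 breaks. C2 and C4 belong to different molecules, so C2-C4 breaks. C2-N7 rises to a double bond. One product is drawn with a positive charge on N3 and a negative charge on C4; the other is a neutral imine.

What kind of transition state is this? Count the reacting atoms: H7, N7, C2, C4 and N3. They form a ring of five atoms.

How would you estimate from here? The forecaster reasoned that the negative charge on C4 has nothing to support it but the neighbouring positive nitrogen. It reasoned that the charge-separated product should therefore be costly in the gas phase. The forecaster judged that the bent arrangement of the two nitrogens and the hydrogen in so small a ring would add a cost of its own. A product so costly should put the saddle point close to the fragments, the forecaster argued. It thought that C2-C4 would be well stretched there. The forecaster pictured H7 about evenly placed between the two nitrogens, with its old bond elongated but not yet broken.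

Now the energies, beginning with the two sides. The calculation gives a reaction energy in electronic energy at B3LYP-D3/TZVP in the gas phase (between the molecules of the two sides, each as the data set optimised it on its own) that comes to 46.4 kcal/mol. For the climb itself it gives a barrier in electronic energy at B3LYP-D3/TZVP in the gas phase (above the reactant as the data set optimised it on its own) that comes to 51.6 kcal/mol. On the barrier: the blind forecast of 55.0 kcal/mol for the barrier in electronic energy at B3LYP-D3/TZVP in the gas phase (above the reactant as the data set optimised it on its own) came out 3.4 kcal/mol too high. What remains for the way back? The calculation gives a reverse barrier in electronic energy at B3LYP-D3/TZVP in the gas phase (above the separate products, each as the data set optimised it on its own) that comes to 5.2 kcal/mol.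

Next, the geometry of the ring. The saddle point shows 1.12 Å for N3-H7 and 2.11 Å for C2-C4 and 1.58 Å for N7-H7 at the transition state. On the carbon-carbon bond: the forecast of 2.15 Å for C2-C4 came out 0.04 Å too long, which counts as a hit. On the old bond to hydrogen: the forecast of 1.30 Å for N7-H7 came out 0.28 Å too short.

How far has each bond come? A word on the measure is needed: charges are IAO charges and bond orders are Wiberg bond orders in the IAO basis, at B3LYP-D3(BJ)/def2-SVP on the data set's geometries. On the three bonds: N3-H7 has made 71% of its change in bond order at the transition state, C2-C4 has made 55% of its change in bond order, and N7-H7 has made 72% of its change in bond order. On the new bond and the carbon-carbon bond: N3-H7 is further along than C2-C4 at the transition state. The calculation also gives a synchronicity of 0.92 at the transition state. And the charges at the two carbons that part? You find -0.36 e on C4 at the transition state and 0.20 e on C2. On the position: the saddle point is late.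

Answer: a barrier of 51.6 kcal/mol in electronic energy at B3LYP-D3/TZVP in the gas phase (above the reactant as the data set optimised it on its own); a late transition state.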